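Question: how high is the barrier for the cycloaddition of `Br[c:1]1[cH:4][cH:2][cH:7]o1` to `F[B-](F)(F)/[O+]=C\[CH:8]=[CH:3]\C(F)(F)F`, and what does that figure depend on?

Read the structures as drawn. In the furan, C1 carries the bromine and is bonded to the ring oxygen; C7, the other carbon next to that oxygen, carries a hydrogen. In the enal, C3 bears the trifluoromethyl group, C8 bears the aldehyde carbon, and the aldehyde oxygen is bound to a trifluoroborane unit. The new bonds are C1-C3 and C7-C8. C4-C2 rises to a double bond, while C1-C4, C2-C7 and C3-C8 drop to single bonds, and the product `F[B-](F)(F)/[O+]=C\[C@H]1[C@H](C(F)(F)F)[C@]2(Br)C=C[C@H]1O2` is an oxygen-bridged bicycle. At the saddle point the reacting atoms form a ring of six atoms, in the exo arrangement, with the aldehyde carbonyl group s-trans to the reacting C3-C8 double bond and with boron syn.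

The forecaster reasoned that boron on the oxygen and the trifluoromethyl group would both make the alkene a strong acceptor. It thought the furan a reluctant diene, which should keep the barrier above that of a carbocyclic diene. For the reaction energy, the forecaster argued that two new sigma bonds in place of two pi bonds should release energy, and that the lost stabilisation of the furan and the bicyclic frame would take part of it back.

Throughout, energies are given in electronic energy at ωB97M-V/def2-TZVP//B3LYP-D3(BJ)/def2-SVP in the gas phase, unless something else is named, and a barrier is counted from the separated molecules. The saddle point stands at a 6.0 kcal/mol barrier in electronic energy above the separated molecules at ωB97M-V/def2-TZVP//B3LYP-D3(BJ)/def2-SVP in the gas phase. On this height, the blind forecast of 13.0 kcal/mol for the barrier in electronic energy above the separated molecules at ωB97M-V/def2-TZVP//B3LYP-D3(BJ)/def2-SVP in the gas phase was 7.0 kcal/mol too high. The product side gives a reaction energy in electronic energy between the separate, relaxed molecules of the two sides at ωB97M-V/def2-TZVP//B3LYP-D3(BJ)/def2-SVP in the gas phase that comes to -18.5 kcal/mol. The blind forecast of -17.0 kcal/mol for the reaction energy in electronic energy between the separate, relaxed molecules of the two sides at ωB97M-V/def2-TZVP//B3LYP-D3(BJ)/def2-SVP in the gas phase was 1.5 kcal/mol too high, which counts as a hit.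

Now the kind of energy. As the opening correction, going from electronic energy to electronic energy with zero-point energy at B3LYP-D3(BJ)/def2-SVP in the gas phase raises the barrier, counted from the separated molecules, by 1.6 kcal/mol. Next, going from electronic energy to enthalpy at B3LYP-D3(BJ)/def2-SVP in the gas phase moves the barrier, counted from the separated molecules, by 0.6 kcal/mol, which counts as about the same. With thermal terms of the free energy included, the calculation has a 23.1 kcal/mol barrier in free energy (harmonic, 1 atm) above the separated molecules at ωB97M-V/def2-TZVP//B3LYP-D3(BJ)/def2-SVP in the gas phase. The treatment of low modes after Grimme lets each vibration's entropy lie between that of a harmonic oscillator and that of a free rotor, closer to the rotor the softer the vibration, while zero-point energy and enthalpy stay harmonic. It leads to a 23.3 kcal/mol barrier in free energy (low modes after Grimme, 1 atm) above the separated molecules at ωB97M-V/def2-TZVP//B3LYP-D3(BJ)/def2-SVP in the gas phase. Changing the standard state leaves a 21.4 kcal/mol barrier in free energy (low modes after Grimme, 1 M) above the separated molecules at ωB97M-V/def2-TZVP//B3LYP-D3(BJ)/def2-SVP in the gas phase.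

Finally the level of theory: with the saddle point and the minima on both sides kept as optimised at B3LYP-D3(BJ)/def2-SVP, the barrier in electronic energy above the separated molecules in the gas phase comes to 0.0 kcal/mol at B3LYP-D3(BJ)/def2-SVP, 0.3 kcal/mol at M06-2X/6-31G(d), -2.9 kcal/mol at PBE0-D3(BJ)/def2-SVP, 3.4 kcal/mol at ωB97X-D/def2-SVP and 6.0 kcal/mol at ωB97M-V/def2-TZVP. Against the geometry's own level, set against B3LYP-D3(BJ)/def2-SVP, PBE0-D3(BJ)/def2-SVP//B3LYP-D3(BJ)/def2-SVP lowers the barrier, counted from the separated molecules, by 3.0 kcal/mol, both in electronic energy in the gas phase. Likewise, set against B3LYP-D3(BJ)/def2-SVP, ωB97X-D/def2-SVP//B3LYP-D3(BJ)/def2-SVP raises the barrier, counted from the separated molecules, by 3.4 kcal/mol, both in electronic energy in the gas phase.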